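The bonds to account for in `CC(=O)OC[SiH2:6][C:5](C)=[O:7]>>CC(=O)OC[SiH2:6][O:7][C:5]C` are Si6-O7, which has to form, and Si6-C5, which has to break. The step drawn here, read from left to right, is a 1,2-shift of silicon from carbon to oxygen in an acylsilane. The reactant is an acylsilane: C5 is a carbonyl carbon, double-bonded to O7, and it carries a methyl group and Si6. Si6 carries two hydrogens and a methylene carbon, and that methylene is tied through an oxygen to an acetyl group, which makes an acetate ester at that end of the molecule. The product is a siloxycarbene, with O7 standing between Si6 and C5. C5-O7 drops to a single bond. As drawn, C5 has two bonds in the product, one to O7 and one to its methyl group, with no hydrogen on it and no formal charge. The neighbours of Si6 on the product side are two hydrogens, the methylene carbon and O7. Only the level of the energy changes: the geometries are those of B3LYP-D3(BJ)/def2-SVP; the comparison is of electronic energies in the gas phase; reaction energies are differences between the reactant and the product, each at its lowest located minimum. From B3LYP-D3(BJ)/def2-SVP to ωB97M-V/def2-TZVP this step's reaction energy goes from 30.3 kcal/mol to 23.4 kcal/mol: the reaction energy shifts by -6.9 kcal/mol. For this class (105 counted steps), the median shift is -6.6 kcal/mol, with eight of ten between -6.9 kcal/mol and -6.3 kcal/mol; among those counted, this step lies at the lower end of that span. Given a further step of the class, the class's rule gives its reaction energy at ωB97M-V/def2-TZVP as the one at B3LYP-D3(BJ)/def2-SVP less 6.6 kcal/mol, allowing 0.3 kcal/mol (how far the span above reaches from its median); such a margin covers the move from one level to the other and says nothing of the error left at the second. For this step the rule yields 30.3 kcal/mol less 6.6 kcal/mol, that is 23.7 kcal/mol; at ωB97M-V/def2-TZVP the calculation gives 23.4 kcal/mol, a gap of 0.3 kcal/mol, inside the margin.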